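`CO[c:9]1[cH:2][cH:7][cH:3]c(=O)[o:10]1.CS[C:4]#[CH:1]>>CO[C@:9]12[CH:2]=[CH:7][C@H:3](C(=O)[O:10]1)[C:4](SC)=[CH:1]2`

`CO[c:9]1[cH:2][cH:7][cH:3]c(=O)[o:10]1.FC(F)(F)[C:4]#[CH:1]>>CO[C@:9]12[CH:2]=[CH:7][C@H:3](C(=O)[O:10]1)[C:4](C(F)(F)F)=[CH:1]2`

One class holds both reactions shown: taken from left to right as drawn, either one is a Diels-Alder reaction of a 2-pyrone with an alkyne.

The methylthio member and the trifluoromethyl member share one molecule on the left-hand side, the pyrone `CO[c:9]1[cH:2][cH:7][cH:3]c(=O)[o:10]1`: a six-membered ring of O10, C9, C2, C7, C3 and a carbonyl carbon, with a methoxy group on C9. Its partner is a terminal alkyne, in which C1 carries hydrogen and C4 carries a group: `[CH:1]#[C:4]SC` in the methylthio member, `[CH:1]#[C:4]C(F)(F)F` in the trifluoromethyl member. The right-hand side of each reaction is one bicyclic molecule, `CO[C@:9]12[CH:2]=[CH:7][C@H:3](C(=O)[O:10]1)[C:4](SC)=[CH:1]2` in the methylthio member and `CO[C@:9]12[CH:2]=[CH:7][C@H:3](C(=O)[O:10]1)[C:4](C(F)(F)F)=[CH:1]2` in the trifluoromethyl member. C9 and C3 are its bridgeheads, linked by three bridges: C2 and C7; C1 and C4; O10 and the carbonyl carbon. Two bonds are new on the right-hand side, C3-C4 and C9-C1, and no bond is lost. C4-C1, a triple bond on the left-hand side, drops to a double bond. C7-C2 rises to a double bond, while C3-C7 and C2-C9 drop to single bonds. The one group changed is the substituent on C4: a methylthio group in one member, a trifluoromethyl group in the other. On each side it is bonded directly to C4, an atom whose bonds change: an end of the triple bond on the left-hand side, and on the right-hand side an atom of the new bond C3-C4 and of the double bond C4-C1.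

What is compared throughout is the electronic reaction energy in the gas phase; right-hand side less left-hand side, taken between the separate, relaxed molecules of the two sides: that is either member's reaction energy; the same structures, those optimised at B3LYP-D3(BJ)/def2-SVP, are used at both levels; reaction energies are ranked with their signs, the more negative being the lower, and not ranked at 1.0 kcal/mol or less apart.

For the reaction energy at B3LYP/def2-SVP the calculation returns -25.0 kcal/mol for the methylthio member and -29.6 kcal/mol for the trifluoromethyl member: a difference of 4.6 kcal/mol, and the trifluoromethyl member lies lower.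

The methylthio member's reaction energy at B3LYP-D3(BJ)/def2-SVP amounts to -34.6 kcal/mol, the trifluoromethyl member's to -38.1 kcal/mol; the difference comes to 3.5 kcal/mol, and the lower value belongs to the trifluoromethyl member.

The difference, the trifluoromethyl member's reaction energy less the methylthio member's, is what a formal exchange would cost or give: the trifluoromethyl member's reaction forwards together with the methylthio member's backwards.

The methylthio member's reaction energy shifts by -9.6 kcal/mol between B3LYP/def2-SVP and B3LYP-D3(BJ)/def2-SVP; the trifluoromethyl member's shifts by -8.5 kcal/mol; the difference reads -4.6 kcal/mol at B3LYP/def2-SVP and -3.5 kcal/mol at B3LYP-D3(BJ)/def2-SVP and so changes by 1.1 kcal/mol.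

For 550 counted pairs from 320 reactions of the class, one reaction energy shifts by 8.9 kcal/mol and a pair's difference by 1.2 kcal/mol (median sizes); in eight pairs out of ten the difference changes by 2.3 kcal/mol at most; of 433 pairs with a lower member at B3LYP/def2-SVP, that member is still the lower at B3LYP-D3(BJ)/def2-SVP in 377, the other one in 4, and the call is too close in 52; the pairs counted for the class include this pair.

If a pair is a new one of this class, estimate the difference at B3LYP-D3(BJ)/def2-SVP by the one at B3LYP/def2-SVP; eight times out of ten the two lie within 2.3 kcal/mol; the ranking is kept in 377 of 433 ranked pairs; a difference changes by 1.2 kcal/mol in the median, a reaction energy on its own shifts by 8.9 kcal/mol: at least twice as much; agreement between the two settings is counted; the accuracy of either level is a separate matter.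

In this pair the difference changes by 1.1 kcal/mol, within the rule's 2.3 kcal/mol; and the trifluoromethyl member keeps the lower reaction energy from B3LYP/def2-SVP to B3LYP-D3(BJ)/def2-SVP.

How often such an estimate holds was counted on some computed cases of the class; for further cases it may hold less often.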